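`C[C:8](=O)[O:5][N-:7][C:9](=[O:1])[c:6]1cc(F)cc(F)c1`

We are looking at C6-N7, which has to form, and at C6-C9 and N7-O5, which have to break, in the step `C[C:8](=O)[O:5][N-:7][C:9](=[O:1])[c:6]1cc(F)cc(F)c1>>C[C:8](=O)[O-:5].Fc1cc(F)c[c:6]([N:7]=[C:9]=[O:1])c1`. The step drawn here, read from left to right, is a Lossen rearrangement of an O-acyl hydroxamate anion to an isocyanate and a carboxylate ion.

Let us read the left side atom by atom, with the anion `C[C:8](=O)[O:5][N-:7][C:9](=[O:1])[c:6]1cc(F)cc(F)c1` on the board. N7 carries the negative charge and has two neighbours, O5 and C9. O5 is bonded to C8, the carbonyl carbon of the acetyl group. C9 is a carbonyl carbon too, with O1 as its oxygen, and it is joined to C6, a carbon of a six-membered ring that bears two fluorine atoms.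

Now the right side. The carboxylate ion `C[C:8](=O)[O-:5]` keeps O5 on C8 and has the negative charge on O5. The isocyanate `[O:1]=[C:9]=[N:7][c:6]1cc(F)cc(F)c1` has C6 bonded directly to N7, N7 bonded to C9, and C9 bonded to O1. C9-N7 rises to a double bond. C9 keeps O1 on both sides of the arrow, and both fluorine atoms stay on the ring. So the ring's point of attachment, C6, passes from C9 to N7, and O5 parts from N7. The drawing leaves open the height of the barrier and the way the three bonds share the work, and for those we turn to the calculation.

For everything that comes next, barriers are counted from the minimum at the reactant end of the path; unless something else is named they are given in electronic energy, in a conductor-like polarizable continuum model of water, at B3LYP-D3(BJ)/ma-def2-SVP (with p functions on hydrogen); the geometries were optimised in that medium too. The bond orders are of Wiberg's kind, in the IAO basis and the charges are IAO charges. As for its form, the path runs in one stage.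

Where does the transition state lie? The transition state comes at 42% of the stretch of the path in which the bonds change. Counted bond by bond, the three forming and breaking bonds have made 48% of their change in bond order at the transition state, on average: by that measure (under 40% early, over 60% late) it is central; where it lies on the way, in per cent of the stretch, is another measure.

How high is the barrier on this path? The calculation finds a 29.4 kcal/mol barrier in electronic energy above the minimum at the reactant end of the path at B3LYP-D3(BJ)/ma-def2-SVP (with p functions on hydrogen) in a conductor-like polarizable continuum model of water. Beside it stands a 32.9 kcal/mol barrier in electronic energy above the minimum at the reactant end of the path at ωB97M-V/def2-TZVP//B3LYP-D3(BJ)/ma-def2-SVP (with p functions on hydrogen) in a conductor-like polarizable continuum model of water.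

Now we go to the top of the climb and look at the three bonds that meet at C6 and N7. At 42% of the stretch of the path in which the bonds change the electronic energy at B3LYP-D3(BJ)/ma-def2-SVP (with p functions on hydrogen) in a conductor-like polarizable continuum model of water is 29.4 kcal/mol above the minimum at the reactant end of the path, with C6-N7 at 1.90 Å (bond order 0.37), C6-C9 at 1.64 Å (0.62), N7-O5 at 2.14 Å (0.25).

Do C6-N7, C6-C9 and N7-O5 change together or one after the other? Along the path C6-N7 lags behind N7-O5, and along the path C6-C9 lags behind N7-O5.

Beyond the barrier we return to the pair C6 and N7. At 75% of the stretch of the path in which the bonds change the electronic energy at B3LYP-D3(BJ)/ma-def2-SVP (with p functions on hydrogen) in a conductor-like polarizable continuum model of water is 1.2 kcal/mol above the minimum at the reactant end of the path, with C6-N7 at 1.51 Å (bond order 0.87), C6-C9 at 1.93 Å (0.15), N7-O5 at 2.53 Å (0.01). The point at 75% of that stretch is not the path's end: its energy stands 34.8 kcal/mol above the minimum at the product end of the path. The whole step has a reaction energy of -33.6 kcal/mol in electronic energy between the minima at the two ends of the path at B3LYP-D3(BJ)/ma-def2-SVP (with p functions on hydrogen) in a conductor-like polarizable continuum model of water.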